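Two bonds have to break in `CCO[C:3]1=[C:9](C)[CH2:1][S:4](=O)(=O)[CH2:5]1>>CCO[C:3]([C:9](C)=[CH2:1])=[CH2:5].O=[S:4]=O`: C1-S4 and C5-S4. The step drawn here, read from left to right, is a cheletropic loss of sulfur dioxide from a 3-sulfolene to a diene. The reactant `CCO[C:3]1=[C:9](C)[CH2:1][S:4](=O)(=O)[CH2:5]1` is a five-membered ring of four carbons and one sulfur, with S4 bonded to the two methylene carbons C1 and C5 and bearing two oxygens. The ring double bond is C9-C3. C3 carries an ethoxy group through its oxygen, and C9 carries a methyl group, while C1 and C5 bear hydrogens alone beside their ring bonds. On the product side stand two separate molecules: the open-chain diene `[CH2:1]=[C:9](C)[C:3](=[CH2:5])OCC` and sulfur dioxide, `O=[S:4]=O`. With C1-S4 and C5-S4 gone, S4 has the two oxygens as its sole partners, and C1 and C5 become the two methylene ends of a four-carbon chain running C1, C9, C3, C5. Within that chain, C1-C9 rises to a double bond and C3-C5 rises to a double bond; these two are the new bonds on the product side. C9-C3 drops to a single bond. By reaction energy is meant the difference between the separate, relaxed molecules of the two sides; both levels are run on one set of geometries, from B3LYP-D3(BJ)/def2-SVP; the energies are electronic, in the gas phase. For this step the calculation gives a reaction energy of 14.4 kcal/mol at M06-2X/def2-TZVP and of 15.1 kcal/mol at ωB97M-V/def2-TZVP; that is a shift of +0.7 kcal/mol. In this class, with 493 steps counted, the same change of level shifts the reaction energy by +0.8 kcal/mol in the median, by +0.4 kcal/mol to +1.5 kcal/mol in eight of ten; this step, one of those counted, lies inside that span. With a further step of this class in hand, the class's rule gives that step's reaction energy at ωB97M-V/def2-TZVP as the one at M06-2X/def2-TZVP plus 0.8 kcal/mol, give or take 0.7 kcal/mol (how far that span reaches from its median); the margin tells how well the one level can stand in for the other in this class, not how accurate either is. Worked on this step, 14.4 kcal/mol plus 0.8 kcal/mol makes 15.2 kcal/mol; the calculation at ωB97M-V/def2-TZVP has 15.1 kcal/mol, a gap of 0.1 kcal/mol, inside the margin.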